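The reactant `CCOC(=O)[C@@H:6]([CH2:4][CH:8]=[CH2:3])[CH:7]=[CH2:2]` is a chain of six reacting carbons with a vinyl group at each end. C6 carries three things: the ethyl ester group, the vinyl group C7-C2 and the allyl arm that begins at C4. C2 and C3 are the two terminal methylene carbons, and C8 sits between C4 and C3.

What must happen to reach `CCOC(=O)/[CH:6]=[CH:7]/[CH2:2][CH2:3][CH:8]=[CH2:4]`? C3-C2 forms and C4-C6 breaks. C6-C7 rises to a double bond while C7-C2 drops to a single bond. On the other arm C8-C4 rises to a double bond and C3-C8 drops to a single bond. At the saddle point the reacting atoms form a ring of six atoms, in the boat shape, with the ester carbonyl s-cis to the developing C6-C7 double bond.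

How high should the climb be? The forecaster reasoned that a boat would cost extra energy over a chair, because the two allyl-like parts would be eclipsed. It reasoned that the ester group on C6 should stabilise the partly broken arrangement and take something off again. The forecaster concluded that the boat penalty would outweigh the ester's help.

And the energy of the step as a whole? The forecaster expected the product to gain from a double bond conjugated with the ester carbonyl. It thought that trading a terminal alkene for a trans-disubstituted one should help as well.

Before any energy, the convention: the level is ωB97M-V/def2-TZVP//B3LYP-D3(BJ)/def2-SVP in the gas phase and the energies are given in electronic energy, unless something else is named; a barrier is counted from the reactant at its lowest located minimum.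

For the height of the saddle point, the blind forecast of 39.0 kcal/mol for the barrier in electronic energy above the reactant at its lowest located minimum at ωB97M-V/def2-TZVP//B3LYP-D3(BJ)/def2-SVP in the gas phase lies 4.5 kcal/mol under the calculated value.

The blind forecast of -7.0 kcal/mol for the reaction energy in electronic energy between the separate, relaxed molecules of the two sides at ωB97M-V/def2-TZVP//B3LYP-D3(BJ)/def2-SVP in the gas phase lies 4.7 kcal/mol under the calculated value.

What does the kind of energy do to the barrier? Adding the zero-point energy leads to a 42.3 kcal/mol barrier in electronic energy with zero-point energy above the reactant at its lowest located minimum at ωB97M-V/def2-TZVP//B3LYP-D3(BJ)/def2-SVP in the gas phase. The enthalpy of activation is the enthalpy of the saddle point minus that of the reactant, thermal contributions included. For this step it is a 41.8 kcal/mol barrier in enthalpy above the reactant at its lowest located minimum at ωB97M-V/def2-TZVP//B3LYP-D3(BJ)/def2-SVP in the gas phase. The harmonic free energy comes next, as a 43.6 kcal/mol barrier in free energy (harmonic, 1 atm) above the reactant at its lowest located minimum at ωB97M-V/def2-TZVP//B3LYP-D3(BJ)/def2-SVP in the gas phase. Treating the low modes differently leaves a 43.1 kcal/mol barrier in free energy (low modes after Grimme, 1 atm) above the reactant at its lowest located minimum at ωB97M-V/def2-TZVP//B3LYP-D3(BJ)/def2-SVP in the gas phase. With the other standard state the calculation has a 43.6 kcal/mol barrier in free energy (harmonic, 1 M) above the reactant at its lowest located minimum at ωB97M-V/def2-TZVP//B3LYP-D3(BJ)/def2-SVP in the gas phase.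

What do other levels make of the same geometries? Side by side, on the geometries optimised at B3LYP-D3(BJ)/def2-SVP, the saddle point's and those of the minima on both sides, the barrier in electronic energy above the reactant at its lowest located minimum in the gas phase comes to 34.6 kcal/mol at B3LYP-D3(BJ)/def2-SVP, 34.3 kcal/mol at B3LYP-D3(BJ)/6-31G(d), 41.0 kcal/mol at M06-2X/6-311+G(d,p) and 43.5 kcal/mol at ωB97M-V/def2-TZVP. Against the geometry's own level, set against B3LYP-D3(BJ)/def2-SVP, B3LYP-D3(BJ)/6-31G(d)//B3LYP-D3(BJ)/def2-SVP moves the barrier, counted from the reactant at its lowest located minimum, by 0.3 kcal/mol, which counts as about the same, both in electronic energy in the gas phase. For the remaining comparison, set against B3LYP-D3(BJ)/def2-SVP, M06-2X/6-311+G(d,p)//B3LYP-D3(BJ)/def2-SVP raises the barrier, counted from the reactant at its lowest located minimum, by 6.4 kcal/mol, both in electronic energy in the gas phase.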